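In `C/[CH:9]=[CH:2]/[CH2:3][O:7][C:8](C(Cl)(Cl)Cl)=[NH:5]>>C[C@@H:9]([CH:2]=[CH2:3])[NH:5][C:8](C(Cl)(Cl)Cl)=[O:7]`, N5-C9 is the bond to be made and O7-C3 is the bond to be broken.

The step drawn here, read from left to right, is a [3,3]-sigmatropic rearrangement of an allylic imidate to an amide (the Overman type).

What is the molecule on the left? It is `C/[CH:9]=[CH:2]/[CH2:3][O:7][C:8](=[NH:5])C(Cl)(Cl)Cl`, the allylic imidate. C9 carries a methyl group and one hydrogen, and a double bond joins it to C2. This double bond, C2-C9, is drawn trans. C2 is joined to the methylene carbon C3, and C3 is joined to O7. O7 is joined to C8, which carries a trichloromethyl group and is joined to N5. N5 bears one hydrogen.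

What is the molecule on the right? It is `[CH2:3]=[CH:2][C@H:9](C)[NH:5][C:8](=[O:7])C(Cl)(Cl)Cl`, the amide. C9 is a stereocentre here, drawn in one configuration. It carries the methyl group, one hydrogen, N5 and C2. C3 is a methylene end at the terminus of the chain.

Which other bonds differ between the two sides? In the imidate unit, C8-O7 rises to a double bond and N5-C8 drops to a single bond. In the carbon chain, C3-C2 rises to a double bond and C2-C9 drops to a single bond.

A reaction energy is the difference between the reactant and the product, each at its lowest located minimum; the energies are electronic, in the gas phase; both levels are run on one set of geometries, from B3LYP-D3(BJ)/def2-SVP.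

The reaction energy of this step is -19.5 kcal/mol at B3LYP-D3(BJ)/def2-SVP, -16.9 kcal/mol at ωB97M-V/def2-TZVP; that is a shift of +2.6 kcal/mol.

Among the 279 steps counted for this class, the median shift is +2.6 kcal/mol and eight of ten fall between +0.6 kcal/mol and +4.7 kcal/mol; this step, one of those counted, lies inside that span.

For a further step in this class, the reaction energy at ωB97M-V/def2-TZVP is estimated as the one at B3LYP-D3(BJ)/def2-SVP plus 2.6 kcal/mol, with a margin of 2.1 kcal/mol, as far as that span reaches from the median; what the margin covers is the shift's spread among the counted steps, not the error of either level.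

On this step -19.5 kcal/mol plus 2.6 kcal/mol gives -16.9 kcal/mol, which is the value computed at ωB97M-V/def2-TZVP to the tenth.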